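`C[Si](C)(C)[C-:4]([CH:5]=[CH2:2])[N+:1](C)=[CH2:8]`

Which bonds have to be made and broken among N1, C2, C4, C5 and C8, reading `C[Si](C)(C)[C-:4]([CH:5]=[CH2:2])[N+:1](C)=[CH2:8]>>C[Si](C)(C)[C:4]1=[CH:5][CH2:2][CH2:8][N:1]1C` from left to right?

The step drawn here, read from left to right, is a 1,5-electrocyclisation of a C-vinyl azomethine ylide.

What stands on the left? It is an open chain with a formal negative charge on C4 and a formal positive charge on N1. One double bond joins N1 to the methylene end C8, and another joins C5 to the methylene end C2.

What stands on the right? It is a neutral molecule with a five-membered ring made up of N1, C4, C5, C2 and C8, and nitrogen is the one heteroatom in that ring. The ring has one double bond, C4-C5.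

Which bonds are new, and which are gone? C8-C2 forms and closes the ring; it is the one new bond. No atom pair loses its bond altogether. N1-C8 drops to a single bond. C5-C2 drops to a single bond. C4-C5 rises to a double bond.

What sits at the reacting atoms? C4 bears the trimethylsilyl group, and N1 bears a methyl group. C5 bears one hydrogen. C8 and C2 each bear two hydrogens.

In this class one molecule becomes another; the geometries, the harmonic frequencies and the energies all come from one level, B3LYP-D3(BJ)/def2-SVP in the gas phase; both reaction energies are taken between the reactant and the product, each at its lowest located minimum, the reactant side's energy being taken off the product side's; each species counts as an ideal gas at 1 atm, 298.15 K. The correction of this step is +1.9 kcal/mol: its reaction energy is -41.0 kcal/mol in electronic energy and -39.1 kcal/mol in free energy. The entropy term alone comes to +1.1 kcal/mol: as many molecules leave as entered, and what changes is mostly vibration; zero-point energy and thermal enthalpy make up the other +0.8 kcal/mol of the correction. Over all 14,077 computed steps in which one molecule becomes another, whatever their class, none larger than 26 non-hydrogen atoms, the median of the corrections is 0.0 kcal/mol and four in five fall between -1.7 kcal/mol and +2.8 kcal/mol; a step of an unknown class can go by its electronic reaction energy alone, give or take 2.8 kcal/mol. In this class by itself 124 steps are counted: a median correction of +2.7 kcal/mol, with four in five from +2.1 kcal/mol to +3.2 kcal/mol; this step lies under that range. To estimate the reaction energy in free energy of a further step of this class, add 2.7 kcal/mol to its electronic reaction energy and allow 0.6 kcal/mol, as far as that range reaches from the median; a margin here is on the correction alone, not on the reaction energy's own accuracy. This step by the coarser rule: -41.0 kcal/mol unchanged, against -39.1 kcal/mol from the calculation, a gap of 1.9 kcal/mol, inside that rule's margin of 2.8 kcal/mol. By the class's rule the estimate is -41.0 kcal/mol plus 2.7 kcal/mol, or -38.3 kcal/mol: a gap of 0.8 kcal/mol to the computed -39.1 kcal/mol, outside that rule's margin of 0.6 kcal/mol; here the class's rule comes nearer.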